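How high a barrier stands between the substrate and the acrylonitrile when a new carbon-carbon bond joins them? Here is the step as drawn, so read it slowly: `[C@H]1([C@@H]([C@H](O)CO)O)[C@@H]([C@@H](O)C[C:1](O1)Oc1cc2oc(=O)cc(C)c2cc1)NC(CC(F)(F)F)=O.N#C[CH:9]=[CH2:8]>>[C@@H](CO)([C@H]([C@@H]1O[C@@:1](Oc2ccc3c(c2)oc(cc3C)=O)(C[C@@H]([C@H]1NC(=O)CC(F)(F)F)O)[CH2:8][CH:9]C#N)O)O`

The step is an attack of a carbon radical on an alkene bearing an acceptor group.

What has to change? Look at the two sides. One bond forms, C1-C8, and no bond breaks. C8-C9 falls to a single bond. And which groups sit on the reacting atoms? C1 carries the ring oxygen, an aryloxy oxygen and a ring methylene. C8 is the methylene end of the acrylonitrile, and C9 bears the cyano group. In the product, C9 is the radical centre, right beside that cyano group.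

Now you have two questions about the saddle point. How far apart are C1 and C8 there? And how much has C8-C9 stretched? The computation shows a C1-C8 length of 2.23 Å in the transition state, set beside C1-C8 at 1.55 Å at the product end of the path. Now put the three pictures of the alkene bond side by side: a C8-C9 distance of 1.33 Å at the path's start, a C8-C9 distance of 1.37 Å at the transition state and a C8-C9 distance of 1.49 Å at the product end.

So what does this cost in energy? One convention comes here: barriers count from the complex of both partners, as gas-phase electronic energy. Both energies and geometries were computed with a neural network potential named OrbMol v2. For this step, the calculation puts the climb at a 12.4 kcal/mol barrier. And where does the step finish? The computation yields a reaction energy of -9.4 kcal/mol, from start to end of the path. The start is one located arrangement of the partners, in one conformer, which need not be the lowest. The potential aims to copy ωB97M-V with def2-TZVPD.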